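`C=C[C:9]#[N+:4][O-:8].CC[CH:7]=[S:2]`

The ring to watch has five atoms: C9, N4 and O8 from one partner, C7 and S2 from the other. The reaction as drawn is `C=C[C:9]#[N+:4][O-:8].CC[CH:7]=[S:2]>>C=C[C:9]1=[N:4][O:8][C@@H:7](CC)[S:2]1`. The step drawn here, read from left to right, is a 1,3-dipolar cycloaddition of a nitrile oxide to a thiocarbonyl group.

Take the left side of the arrow. In `C=C[C:9]#[N+:4][O-:8]`, a vinyl group stands on C9, and C9 is joined by a triple bond to N4. N4 bears the positive formal charge and O8, bonded to N4, bears the negative one. In `CC[CH:7]=[S:2]`, C7 carries an ethyl group and one hydrogen, and a double bond joins C7 to S2.

On the right stands `C=C[C:9]1=[N:4][O:8][C@@H:7](CC)[S:2]1`, a five-membered ring. Walk round it from C9 and you meet N4, O8, C7 and S2, then C9 again. Neither N4 nor O8 bears a formal charge in this ring. The vinyl group is still on C9, the ethyl group and the hydrogen are still on C7, and C7 is now a stereocentre.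

Two bonds form. C9-S2 joins the carbon of one partner to the sulfur of the other, and O8-C7 joins the oxygen of the first partner to the carbon of the second. S2-C7 drops to a single bond. C9-N4 is drawn triple on the left and double on the right.

Energies and bond orders come in now, with what they mean here: unless something else is named, an energy here is an electronic energy at B3LYP-D3(BJ)/def2-SVP in the gas phase, and a barrier is counted from the complex of the two partners. And the charges are IAO charges and the bond orders are of Wiberg's kind, in the IAO basis.

Where does the transition state lie? The transition state comes at 35% of the stretch of the path in which the bonds change. At the transition state, the atoms to look at are C9 and S2 in one new bond, O8 and C7 in the other. 35% into the stretch of the path in which the bonds change, the electronic energy at B3LYP-D3(BJ)/def2-SVP in the gas phase stands at 6.1 kcal/mol above the complex of the two partners; C9-S2 is 2.48 Å long (bond order 0.26), O8-C7 is 2.33 Å long (0.22).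

How far have the bond changes come at that point? Judged by how far the bond changes have come at the transition state, 24% on average (under 40% early, over 60% late), the transition state is early; the per cent of the stretch says where it lies on the way, which is another measure.

How high is the climb? It comes out as a barrier in electronic energy above the complex of the two partners at B3LYP-D3(BJ)/def2-SVP in the gas phase that comes to 6.1 kcal/mol. Beside it stands a barrier in electronic energy above the complex of the two partners at ωB97M-V/def2-TZVP//B3LYP-D3(BJ)/def2-SVP in the gas phase that comes to 7.3 kcal/mol. The path runs in one stage.

Then look at C9-S2 and O8-C7. 98% into the stretch of the path in which the bonds change, the electronic energy at B3LYP-D3(BJ)/def2-SVP in the gas phase stands at 31.7 kcal/mol below the complex of the two partners; C9-S2 is 1.88 Å long (bond order 0.97), O8-C7 is 1.52 Å long (0.88). The point at 98% of that stretch is not the path's end: its energy stands 3.9 kcal/mol above the minimum at the product end of the path. The step has a reaction energy in electronic energy between the minima at the two ends of the path at B3LYP-D3(BJ)/def2-SVP in the gas phase that comes to -35.6 kcal/mol. On the same geometries the more reliable ωB97M-V/def2-TZVP gives this step a reaction energy of -45.6 kcal/mol.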